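Which bonds have to be made and broken in `O=CCC[CH2:8][OH:5]>>[H][H].O=CCC[CH:8]=[O:5]`? In this step a hydrogen-hydrogen bond forms, a carbon-hydrogen bond breaks, a hydrogen-oxygen bond breaks and a carbon-oxygen single bond becomes a double bond; the steps of its class, steps that start from one molecule, taken from two public data sets and computed anew, all share this pattern of bonds between the same elements. Of a structure only the changing bonds, and which of them have an atom in common, decide on membership; 9 non-hydrogen atoms is the largest member's size.

Put labels on those changes and you have H5-H8 as the one new bond, with C8-H8 and O5-H5 as the two that break. What is the molecule you start from? It is a straight chain of four carbons, with an aldehyde group at one end and a hydroxyl group at the other. Look at the hydroxyl end, where every reacting atom sits. C8 is a methylene carbon: it carries H8, a second hydrogen, O5 and the neighbouring methylene group of the chain. O5 carries H5 and is singly bonded to C8. Where do the two departing hydrogens go? H8 comes from carbon, H5 comes from oxygen, and they end up as dihydrogen, held by H5-H8. At the saddle point the reacting atoms H8, C8, O5 and H5 form a ring of four atoms. And what is new in the organic product? O5-C8 rises to a double bond, C8 now bears one hydrogen, O5 bears none, and the molecule is butanedial, with an aldehyde group at each end of the chain.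

Both barriers are electronic energies in the gas phase, counted from the minimum at the reactant end of the path, on geometries from B3LYP-D3(BJ)/def2-SVP. +1.8 kcal/mol: by so much this step's barrier moves from B3LYP-D3(BJ)/def2-SVP, 88.7 kcal/mol, to ωB97M-V/def2-TZVP, 90.5 kcal/mol. The 106 steps of its class computed alike show +2.6 kcal/mol in the median for that change, eight of ten between +1.9 kcal/mol and +5.4 kcal/mol: this step lies under the lower end of that span. Here the allowance outweighs the class's median move, +2.6 kcal/mol; take the barrier at B3LYP-D3(BJ)/def2-SVP of a next step computed alike and add the median of its class; the barrier at ωB97M-V/def2-TZVP should lie within 2.8 kcal/mol of that: in the class itself that held for eight of ten or more of the steps. On this step itself the barrier at B3LYP-D3(BJ)/def2-SVP lies 1.8 kcal/mol from the one at ωB97M-V/def2-TZVP; the median added brings it to 91.3 kcal/mol, 0.8 kcal/mol away: within the allowance; the allowance is the greater distance from the median to an end of the span, so a step past the end nearer the median may still lie within it. This step is itself among the 106 steps counted.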